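What does this step make of its two molecules?

Read the groups at the reacting atoms off the drawing: `C[C:3](C)=[S+:4][O-:9].CC[C:8]#[C:1]C(=O)OC>>CC[C:8]1=[C:1](C(=O)OC)[C:3](C)(C)[S:4][O:9]1`. As drawn, from left to right, this step is a 1,3-dipolar cycloaddition of a sulfine (a thiocarbonyl oxide) to an alkyne. On the sulfine, C3 carries two methyl groups and a double bond to S4, and S4 carries O9. The formal positive charge stands on S4, the formal negative charge on O9. The alkyne has its triple bond between C8 and C1. An ethyl group sits on C8 and a methyl ester group on C1.

The product side holds one neutral molecule, a five-membered ring that runs from C3 to S4, on to O9, C8 and C1, and back to C3. Two bonds are new there: C3-C1 forms and O9-C8 forms. Of the drawn bonds, C3-S4 drops to a single bond and C1-C8 drops to a double bond. The formal charges on S4 and O9 are gone. C3 ends with four single bonds, two of them to its methyl groups. C8 bears the ethyl group and C1 the ester group, on either end of the ring's carbon-carbon double bond.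

Only the level of the energy changes: the geometries are those of B3LYP-D3(BJ)/def2-SVP; all energies are electronic energies in the gas phase; by reaction energy is meant the difference between the separate, relaxed molecules of the two sides. At B3LYP-D3(BJ)/def2-SVP this step's reaction energy is -68.3 kcal/mol; at ωB97M-V/def2-TZVP it is -56.0 kcal/mol: a shift of +12.3 kcal/mol. Within the class, over 679 counted steps, shifts run from +9.0 kcal/mol to +13.7 kcal/mol in eight cases of ten, with a median of +11.6 kcal/mol; this step, one of those counted, lies inside that span. As to a further step of the class, the reaction energy at ωB97M-V/def2-TZVP is estimated as the one at B3LYP-D3(BJ)/def2-SVP plus 11.6 kcal/mol, with a margin of 2.6 kcal/mol, as far as that span reaches from the median; it is the shift's spread that the margin measures: how near either level comes to the true value is another matter. Applied to this step, the rule turns -68.3 kcal/mol into -56.7 kcal/mol (plus 11.6 kcal/mol), against -56.0 kcal/mol at ωB97M-V/def2-TZVP; 0.7 kcal/mol apart, inside the margin.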